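I start where the forecaster started. The forecaster could see the structures, the bonds that change, the level and the medium. It could see no number from the calculation. So I look at the drawing too: `CC(C)(C)[S:1][O:9][CH2:3][C:8]#[C:7]c1cccnc1>>CC(C)(C)[S@:1](=[O:9])[C:7](c1cccnc1)=[C:8]=[CH2:3]`.

The step drawn here, read from left to right, is a [2,3]-sigmatropic rearrangement of a propargylic sulfenate to an allenyl sulfoxide.

I read the left side atom by atom. S1 carries the tert-butyl group and a single bond to O9. O9 is bonded to C3, a methylene carbon. C3 is bonded to C8. C8 is triple-bonded to C7, and C7 carries the pyridine ring. Now the right side. C7-S1 forms. C3-O9 breaks. O9 stays on S1, and O9-S1 rises to a double bond. C8-C3 rises to a double bond as well. C7-C8 drops from triple to double, so C7, C8 and C3 make up the allene. S1, O9, C3, C8 and C7 are the five atoms of the ring at the transition state.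

Now the forecaster's reasoning, in brief. The forecaster reasoned that a lone pair on sulfur was available to start the new bond. The forecaster thought the step intrinsically facile. It expected the pyridine ring to stabilise the transition state mildly. The forecaster argued that a weak sulfur-oxygen single bond and a carbon-oxygen single bond would be traded for a strong sulfur-oxygen double bond and a carbon-sulfur bond. It concluded that the driving force would be large. A step with so large a driving force should have an early transition state, one that would resemble the reactant. For the geometry, the forecaster expected the carbon-oxygen bond to be stretched but far from gone. It expected the carbon-sulfur bond to be still long. Each of those thoughts would end in a figure or a word: a barrier, two lengths, a position.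

I turn to the calculation. From here on, unless the sentence names something else, read every energy as free energy (harmonic, 1 atm) at ωB97M-V/def2-TZVP on geometries from B3LYP-D3(BJ)/def2-SVP in the gas phase and every barrier as measured from the minimum at the reactant end of the path. How many stages does the path have? The path has a single stage. How high is the climb? The calculation gives a barrier that comes to 21.6 kcal/mol in free energy (harmonic, 1 atm) above the minimum at the reactant end of the path at ωB97M-V/def2-TZVP//B3LYP-D3(BJ)/def2-SVP in the gas phase. The blind forecast of 16.0 kcal/mol for the barrier in free energy (harmonic, 1 atm) above the minimum at the reactant end of the path at ωB97M-V/def2-TZVP//B3LYP-D3(BJ)/def2-SVP in the gas phase was 5.6 kcal/mol too low. For the whole step I note a reaction energy that comes to -2.5 kcal/mol in free energy (harmonic, 1 atm) between the minima at the two ends of the path at ωB97M-V/def2-TZVP//B3LYP-D3(BJ)/def2-SVP in the gas phase. At this level, the driving force between these minima is smaller than the forecaster expected.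

Next the geometry, one bond at a time. I begin with C3-O9 at 1.43 Å at the reactant end of the path. Then comes C3-O9 at 1.92 Å at the transition state. The forecast of 1.95 Å for C3-O9 was 0.03 Å too long, which counts as a hit. On the sulfur side I take C7-S1 at 1.86 Å at the product end of the path. The optimised structure of the saddle point shows C7-S1 at 2.34 Å at the transition state. The forecast of 2.40 Å for C7-S1 was 0.06 Å too long, which counts as a hit.

Lengths are done, so I move to the electrons. The bond orders are of Wiberg's kind, in the IAO basis and the charges are IAO charges, at B3LYP-D3(BJ)/def2-SVP. The two bonds being made and broken show C7-S1 with a bond order of 0.38 at the transition state and C3-O9 with a bond order of 0.45. Around the ring I also find C8-C3 with a bond order of 1.44, O9-S1 with a bond order of 1.13 and C7-C8 with a bond order of 2.25.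

What about the charges? On sulfur I set S1 with a charge of 0.27 e at the reactant end of the path beside S1 with a charge of 0.63 e at the transition state. On oxygen I set O9 with a charge of -0.50 e at the reactant end of the path beside O9 with a charge of -0.66 e at the transition state.

Which motion carries the molecule across the saddle? The saddle point has a single imaginary frequency of 271i cm-1. Of the stretching of the two forming and breaking bonds in the imaginary mode, C7-S1 makes up 28%. Of the stretching of the two forming and breaking bonds in the imaginary mode, C3-O9 makes up 72%.

One question remains: how far have the bonds come? C7-S1 stands at 47% of its change in bond order at the transition state. C3-O9 stands at 53% of its change in bond order. On average the two forming and breaking bonds stand at 50% of their change in bond order. The blind forecast that the transition state would be early does not hold: the saddle point is central.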